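`[CoH:3]<-1(<-[C-]#[O+])(<-[P:4](c2ccccc2)(C)C)(<-[CH2:5]=[CH:1]1CSc1sc(NC(Nc2ccc(cc2)Br)=O)nn1)<-[C-]#[O+]`

The organic partner is a terminal alkene, held side-on on Co3 through C1 and C5. C1 carries a chain with a sulfur atom in it, and that chain ends in a thiadiazole ring bearing a urea with a bromophenyl group at its far end. Here is the step: `[CoH:3]<-1(<-[C-]#[O+])(<-[P:4](c2ccccc2)(C)C)(<-[CH2:5]=[CH:1]1CSc1sc(NC(Nc2ccc(cc2)Br)=O)nn1)<-[C-]#[O+]>>[Co:3](<-[C-]#[O+])(<-[P:4](c1ccccc1)(C)C)([C@H:1](CSc1nnc(NC(=O)Nc2ccc(Br)cc2)s1)[CH3:5])<-[C-]#[O+]`. The drawing shows an insertion of an alkene into a cobalt-hydrogen bond that gives the branched alkyl. At the start Co3 holds dimethylphenylphosphine and two carbon monoxide ligands, and H3 sits on the metal as a hydride. C5-H3 forms while Co3-H3 and Co3-C5 turn into an agostic contact. In the end drawing C1 sits on Co3 as a stereocentre, with C5 as its methyl group and the sulfur chain as its other arm. OrbMol v2 (a neural network potential) yielded energies and structures; OrbMol v2 imitates ωB97M-V/def2-TZVPD, and a small network taught at this level on similar steps corrected both geometries and energies.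

What does the drawing leave open? How is the alkene placed against the hydride? At the start the alkene is already lined up with the bond from Co3 to H3. Where does the phosphine stand? At the start P4 stands opposite H3 on Co3, and at the end it stands beside H3. What becomes of the hydrogen and the metal at the end? The drawing leaves it out, but at the end H3 and C5 are still held by Co3, an agostic contact. Which spin state are we on? The complex was taken as a singlet at all three points. How many ligand arrangements went in? One arrangement of the ligands was computed. Did anything else on the molecule get a turn? No other reactive group of the molecule was tested. Just this step of the cycle was calculated.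

Now the shape. How far has the hydrogen travelled at the saddle point? Co3-H3 goes from 1.47 Å through 1.49 Å in the transition state to 1.76 Å. C5-H3 is 1.62 Å at the saddle point and 1.16 Å in the second minimum. Does the metal let go of C5 along the way? In the first minimum Co3-C5 is 2.17 Å, at the transition state 2.12 Å, in the second minimum 2.22 Å. Does the alkene still look like an alkene at the saddle point? In the first minimum C1-C5 is 1.36 Å, at the saddle point 1.40 Å, in the second minimum 1.50 Å, and Co3-C1 is 2.08 Å at the saddle and 1.96 Å in the second minimum. What do the angles around the moving hydrogen look like? At the transition state the angle C1-Co3-H3 comes to 88°, and the angle Co3-H3-C5 is 86° in the transition structure.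

How much does all this cost? Barriers are counted from the first minimum, as gas-phase electronic energy. The step needs a climb of 2.3 kcal/mol to the saddle point. The barrier belongs to one starting conformer. Is the end point a deep well? Counted from the start, the final form is 3.3 kcal/mol lower. The end form then faces a barrier of 5.6 kcal/mol for the way back. What limits the reading of these energies? One barrier of the step, forward or back, is near the error of the method. Electronic energies hold no zero-point energy, and a hydrogen moves in this step. Which carbon ends on cobalt was set by the drawing and not found by the calculation.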